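Take the reacting atoms one by one and see what sits on them in the reaction as drawn: `[CH2:8]=[N+:1]=[N-:2].Fc1cc(F)cc(C[C:5]#[CH:3])c1>>Fc1cc(F)cc(C[C:5]2=[CH:3][N:2]=[N:1][CH2:8]2)c1`. As drawn, from left to right, this step is a 1,3-dipolar cycloaddition of a diazo compound to an alkyne. What do you have on the left? Diazomethane, `[CH2:8]=[N+:1]=[N-:2]`, is one partner: C8 carries two hydrogens and is doubly bonded to N1, which bears the positive formal charge, while N2 at the end of the chain bears the negative one. The other partner, `[CH:3]#[C:5]Cc1cc(F)cc(F)c1`, is a terminal alkyne. C3 is its end carbon and carries one hydrogen. C5, triply bonded to C3, carries a methylene group, and that methylene links it to a phenyl ring with two fluorines, each meta to the methylene. And on the right? You find one molecule, `Fc1cc(F)cc(C[C:5]2=[CH:3][N:2]=[N:1][CH2:8]2)c1`, with a five-membered ring made of C5, C3, N2, N1 and C8. Which bonds are new? There are two: C8-C5 forms and N2-C3 forms. Which are gone? C8-N1 drops to a single bond, and the triple bond C5-C3 is a double bond in the product. The formal charges on N1 and N2 are gone as well. The two levels differ in how the energy is computed, not in the structures: the geometries are those of B3LYP-D3(BJ)/def2-SVP; electronic energies in the gas phase are used throughout; reaction energies are differences between the separate, relaxed molecules of the two sides. For this step the calculation gives a reaction energy of -54.7 kcal/mol at B3LYP-D3(BJ)/def2-SVP and of -49.9 kcal/mol at B3LYP-D3(BJ)/def2-TZVP: a shift of +4.8 kcal/mol. Within the class, over 479 counted steps, shifts run from +4.5 kcal/mol to +7.5 kcal/mol in eight cases of ten, with a median of +5.4 kcal/mol; this step is among those counted and lies inside that span. Given a further step of the class, add 5.4 kcal/mol to its reaction energy at B3LYP-D3(BJ)/def2-SVP to estimate the one at B3LYP-D3(BJ)/def2-TZVP, allowing 2.1 kcal/mol (how far that span reaches from its median); it is the shift's spread that the margin measures: how near either level comes to the true value is another matter. Applied to this step, the rule turns -54.7 kcal/mol into -49.3 kcal/mol (plus 5.4 kcal/mol); at B3LYP-D3(BJ)/def2-TZVP the calculation gives -49.9 kcal/mol, a gap of 0.6 kcal/mol, inside the margin.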